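The forecaster had the drawn structures, the list of bonds that change, the method and the medium. It had no energy, no optimised geometry and no bond order. The reactant is `C[C@@H](O)CCC=O`, and it falls apart into `CC(C)O` and `C=C=O`.

What has to happen can be read off the labelled drawing, `C[C@@H](O)[CH2:9][CH2:2][CH:1]=O>>CC(O)[CH3:9].O=[C:1]=[CH2:2]`. C1 is the aldehyde carbon and carries H1. C2 is its neighbour and carries H2. C9 is the methylene carbon next to C2, on the side of the carbon that bears the hydroxyl group. C9-C2 breaks. C2-H2 breaks and C9-H2 forms, which moves H2 from C2 to C9. C1-H1 breaks and C2-H1 forms, which moves H1 from C1 to C2.

How high would the barrier be? The forecaster reasoned that a shift of a hydrogen between two neighbouring carbons goes through a tight three-centre arrangement and should be costly in itself. It reasoned further that the cut of a carbon-carbon bond and a second hydrogen transfer would be packed into the same saddle point. The carbonyl oxygen and the hydroxyl group were expected to give no help. The forecaster concluded that the barrier should lie in the range of uncatalysed double hydrogen shifts with cleavage of the skeleton.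

Where on the path would the saddle point sit? The forecaster judged that the products should lie above the reactant, and it inferred that the transition state would be late.

What of the two new bonds to hydrogen? The forecaster pictured H1 caught in the bridge between C1 and C2 and expected C2-H1 to be the shorter of the two. C9-H2 was mistakenly thought to belong to a longer-range transfer, though H2 too moves between neighbouring carbons, and on that premise this bond was expected to be the longer one.

Now the geometry of the optimised saddle point, beginning with the hydrogen that goes to C9. The structure has a C9-H2 distance of 1.14 Å at the transition state, against a C9-H2 distance of 1.10 Å at the product end of the path. The blind forecast of 1.45 Å for C9-H2 at the transition state was 0.31 Å too long.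

The other new bond is that of H1 to C2. Here the saddle point shows a C2-H1 distance of 1.77 Å, while H1 keeps a C1-H1 distance of 1.18 Å. On this second length, the forecast of 1.35 Å for C2-H1 was 0.42 Å too short.

How far has each bond come? A convention is needed here: by bond order is meant the Wiberg bond order in the IAO basis, by charge the IAO charge. Among the bonds around C9, C9-C2 stands at 85% of its change in bond order at the transition state, and C9-H2 stands at 82% of its change in bond order. For the hydrogen of the aldehyde group, C1-H1 stands at 24% of its change in bond order, and C2-H1 stands at 19% of its change in bond order. As to sequence, along the path C9-H2 changes before C2-H1, and along the path the bonds change in one stage.

Where does that leave the saddle point as a whole? Over all of them, the several forming and breaking bonds have made 58% of their change in bond order on average at the transition state. The blind forecast that the transition state would be late does not hold: the saddle point is central.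

The energy remains. For what comes next, energies are given in electronic energy at B3LYP-D3(BJ)/def2-SVP in the gas phase, unless something else is named, and a barrier is counted from the minimum at the reactant end of the path. The climb from the hydroxy aldehyde to the saddle point comes out as an 88.7 kcal/mol barrier in electronic energy above the minimum at the reactant end of the path at B3LYP-D3(BJ)/def2-SVP in the gas phase. Regarding this height, the blind forecast of 88.0 kcal/mol for the barrier in electronic energy above the minimum at the reactant end of the path at B3LYP-D3(BJ)/def2-SVP in the gas phase was 0.7 kcal/mol too low, which counts as a hit.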